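`C/[N+:3]([CH2-:6])=[CH:7]/[C:5](C)=O.CS[C:1]#[CH:2]>>CS[C:1]1=[CH:2][CH2:6][N:3](C)[C@@H:7]1[C:5](C)=O`

`CC/[CH:7]=[N+:3](/C)[CH2-:6].CS[C:1]#[CH:2]>>CC[C@@H:7]1[N:3](C)[CH2:6][CH:2]=[C:1]1SC`

The two reactions shown share their class: either one, taken from left to right as drawn, is a 1,3-dipolar cycloaddition of an azomethine ylide to an alkyne.

Both members start from the same alkyne, with a methylthio group on C1 and a hydrogen on C2, and in both the ylide has the same core: N3 carries a methyl group, a double bond to C7 and a single bond to the methylene end C6. On the left-hand side of each reaction stand these two separate molecules, the ylide drawn with a positive charge on N3 and a negative charge on C6. On the right-hand side of each stands one neutral molecule, a five-membered ring built from C1, C2, C6, N3 and C7. The right-hand side has two bonds that the left-hand side lacks: C7-C1 forms and C6-C2 forms. The triple bond C1-C2 of the left-hand side is a double bond on the right-hand side, and the double bond C7-N3 is a single bond there. The one group changed is the group on C7. The acetyl member has an acetyl group there, joined through its carbonyl carbon C5, and the ethyl member has an ethyl group. On both sides of each reaction that group sits directly on C7, one end of the new bond C7-C1.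

A reaction energy is, for both members, the difference between the separate, relaxed molecules of the two sides, left-hand side subtracted from right-hand side; structures are not part of the comparison: reactants and products are the gas-phase ones in both media; which member has the lower, that is the more negative, reaction energy is said only for differences above 1.0 kcal/mol; the reaction energies compared are electronic ones, from the single level B3LYP-D3(BJ)/def2-SVP. In the gas phase the acetyl member shows a reaction energy of -71.6 kcal/mol, the ethyl member one of -88.8 kcal/mol, so that the ethyl member lies 17.2 kcal/mol lower. For the reaction energy in a conductor-like polarizable continuum model of acetonitrile the calculation returns -64.9 kcal/mol for the acetyl member and -85.5 kcal/mol for the ethyl member: the ethyl member is lower in reaction energy by 20.6 kcal/mol. Run the ethyl member's reaction forwards and the acetyl member's backwards, on paper: the energy of that exchange is the ethyl member's reaction energy less the acetyl member's. As the medium changes, the acetyl member's reaction energy shifts by +6.7 kcal/mol, the ethyl member's by +3.3 kcal/mol; with its sign, the difference is -17.2 kcal/mol before and -20.6 kcal/mol after the change, 3.4 kcal/mol apart. For this class the count runs over 545 pairs, which draw on 374 reactions: a reaction energy shifts by 4.2 kcal/mol in the median, a difference by 0.8 kcal/mol (sizes only); eight in ten differences change by 1.5 kcal/mol at most; for the 468 pairs that can be ranked in the gas phase, the ranking in the conductor-like model of acetonitrile is the same in 444, reversed in none and too close to call in 24; this pair was itself counted. For a pair of the class that was not counted, take the difference in the conductor-like model of acetonitrile to be its value in the gas phase: within 1.5 kcal/mol of that value eight times out of ten; the ranking is kept in 444 of 468 ranked pairs; single reaction energies are shifted at least twice as much, 4.2 kcal/mol against 0.8 kcal/mol in the median; agreement between the two settings is counted; the accuracy of the continuum model is a separate matter. The rule, applied to this pair, misses by 3.4 kcal/mol, outside the 1.5 kcal/mol allowed; the ranking is the same both times: the ethyl member lies lower in the gas phase and in the conductor-like model of acetonitrile.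

How often such an estimate holds was counted on some computed cases of the class; for further cases it may hold less often.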